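`COc1ccc([C:3](=[O:7])[N:4](C)[SiH3:9])cc1`

N4 carries a methyl group and the silyl group around Si9, and C3, next to it, carries O7 and a benzene ring with a methoxy group para to C3: `COc1ccc([C:3](=[O:7])[N:4](C)[SiH3:9])cc1>>COc1ccc(/[C:3]([O:7][SiH3:9])=[N:4]\C)cc1`.

As drawn, from left to right, this step is a 1,3-shift of a silyl group from nitrogen to oxygen.

Which bonds change? As drawn, Si9-O7 forms and Si9-N4 breaks. N4-C3 rises to a double bond, and C3-O7 drops to a single bond.

How high should the climb be? The forecaster pictured silicon partly bound to N4 and O7 at the highest point. It reasoned that the long bonds to silicon would ease the passage. It also expected O7 to be a good acceptor for the incoming silicon. The forecaster expected a barrier below that of a comparable alkyl shift.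

Where should the step end? The forecaster reasoned that silicon binds oxygen somewhat more strongly than nitrogen. It argued that the amide would give up some of its delocalisation in the product. The forecaster concluded that these terms should nearly cancel and that the step should end slightly downhill.

So how high is the barrier? The level is ωB97M-V/def2-TZVP//B3LYP-D3(BJ)/def2-SVP in the gas phase and the energies are given in electronic energy, unless something else is named; a barrier is counted from the reactant at its lowest located minimum. The calculation gives a barrier in electronic energy above the reactant at its lowest located minimum at ωB97M-V/def2-TZVP//B3LYP-D3(BJ)/def2-SVP in the gas phase that comes to 9.1 kcal/mol. The blind forecast of 24.0 kcal/mol for the barrier in electronic energy above the reactant at its lowest located minimum at ωB97M-V/def2-TZVP//B3LYP-D3(BJ)/def2-SVP in the gas phase lies 14.9 kcal/mol over the calculated value.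

What happens to that barrier as the bare electronic energy gives way to other kinds of energy? Zero-point energy is the vibrational energy that a molecule keeps even in its lowest vibrational state. Included here, it brings a barrier in electronic energy with zero-point energy above the reactant at its lowest located minimum at ωB97M-V/def2-TZVP//B3LYP-D3(BJ)/def2-SVP in the gas phase that comes to 8.7 kcal/mol. The next kind brings a barrier in enthalpy above the reactant at its lowest located minimum at ωB97M-V/def2-TZVP//B3LYP-D3(BJ)/def2-SVP in the gas phase that comes to 8.3 kcal/mol. One step on stands a barrier in free energy (harmonic, 1 atm) above the reactant at its lowest located minimum at ωB97M-V/def2-TZVP//B3LYP-D3(BJ)/def2-SVP in the gas phase that comes to 8.9 kcal/mol. A new treatment of the low modes brings a barrier in free energy (low modes after Grimme, 1 atm) above the reactant at its lowest located minimum at ωB97M-V/def2-TZVP//B3LYP-D3(BJ)/def2-SVP in the gas phase that comes to 8.9 kcal/mol. A change of standard state brings a barrier in free energy (harmonic, 1 M) above the reactant at its lowest located minimum at ωB97M-V/def2-TZVP//B3LYP-D3(BJ)/def2-SVP in the gas phase that comes to 8.9 kcal/mol. Both changes at once bring a barrier in free energy (low modes after Grimme, 1 M) above the reactant at its lowest located minimum at ωB97M-V/def2-TZVP//B3LYP-D3(BJ)/def2-SVP in the gas phase that comes to 8.9 kcal/mol.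

What do other levels make of the same geometries? On the geometries optimised at B3LYP-D3(BJ)/def2-SVP, the saddle point's and those of the minima on both sides, the barrier in electronic energy above the reactant at its lowest located minimum in the gas phase comes to 10.7 kcal/mol at B3LYP-D3(BJ)/def2-SVP, 9.8 kcal/mol at M06-2X/def2-TZVP, 9.3 kcal/mol at PBE0-D3(BJ)/def2-SVP, 12.4 kcal/mol at ωB97X-D/6-311+G(d,p) and 9.1 kcal/mol at ωB97M-V/def2-TZVP. Taking the functionals one at a time, set against B3LYP-D3(BJ)/def2-SVP, M06-2X/def2-TZVP//B3LYP-D3(BJ)/def2-SVP moves the barrier, counted from the reactant at its lowest located minimum, by 0.9 kcal/mol, which counts as about the same, both in electronic energy in the gas phase. Next, set against B3LYP-D3(BJ)/def2-SVP, PBE0-D3(BJ)/def2-SVP//B3LYP-D3(BJ)/def2-SVP lowers the barrier, counted from the reactant at its lowest located minimum, by 1.4 kcal/mol, both in electronic energy in the gas phase. And then, set against B3LYP-D3(BJ)/def2-SVP, ωB97X-D/6-311+G(d,p)//B3LYP-D3(BJ)/def2-SVP raises the barrier, counted from the reactant at its lowest located minimum, by 1.7 kcal/mol, both in electronic energy in the gas phase.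

What do the solvent models do? Going from the gas phase to a conductor-like polarizable continuum model of acetonitrile at B3LYP-D3(BJ)/def2-SVP, in electronic energy, moves the barrier, counted from the reactant at its lowest located minimum, by 0.3 kcal/mol, which counts as about the same, and going from the gas phase to the SMD (solvation model based on density) continuum model of acetonitrile at B3LYP-D3(BJ)/def2-SVP, in electronic energy, moves the barrier, counted from the reactant at its lowest located minimum, by 0.3 kcal/mol, which counts as about the same. Going from the gas phase to a conductor-like polarizable continuum model of toluene at B3LYP-D3(BJ)/def2-SVP, in electronic energy, moves the barrier, counted from the reactant at its lowest located minimum, by 0.1 kcal/mol, which counts as about the same, and going from the gas phase to the SMD (solvation model based on density) continuum model of toluene at B3LYP-D3(BJ)/def2-SVP, in electronic energy, moves the barrier, counted from the reactant at its lowest located minimum, by 0.2 kcal/mol, which counts as about the same.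

Where does the step lead? The path shows a 3.2 kcal/mol reaction energy in electronic energy between the minima at the two ends of the path at ωB97M-V/def2-TZVP//B3LYP-D3(BJ)/def2-SVP in the gas phase. It also shows a 4.8 kcal/mol reaction energy in electronic energy between the minima at the two ends of the path at B3LYP-D3(BJ)/def2-SVP in the gas phase. The two sides have a 3.2 kcal/mol reaction energy in electronic energy between the separate, relaxed molecules of the two sides at ωB97M-V/def2-TZVP//B3LYP-D3(BJ)/def2-SVP in the gas phase. The blind forecast of -1.0 kcal/mol for the reaction energy in electronic energy between the separate, relaxed molecules of the two sides at ωB97M-V/def2-TZVP//B3LYP-D3(BJ)/def2-SVP in the gas phase lies 4.2 kcal/mol under the calculated value.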